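The (methoxycarbonyl)methyl member pairs `COC(=O)C[NH2+:8][BH3-:1]` with the aldehyde `c1csc([CH:3]=[O:9])c1`, and its step as drawn is `COC(=O)C[NH2+:8][BH3-:1].c1csc([CH:3]=[O:9])c1>>COC(=O)C[NH:8][BH2:1].c1csc([CH2:3][OH:9])c1`. Boron B1 carries the hydrogen H1, nitrogen N8 carries the hydrogen H8, and the aldehyde offers C3 and O9. H8-O9 and H1-C3 form, while H8-N8 and B1-H1 break. The methoxymethyl member has `COC[NH2+:8][BH3-:1]` in that place and meets the same aldehyde. The one change is thus the group on N8, an atom at which a drawn bond breaks. The boron end and the thiophene ring are identical in the two members.

The forecaster reasoned that the transfer of H1 would ask the most of the system. It reasoned that both groups would pull electron density from N8 and that the ester group would pull harder. The forecaster expected that stronger pull to tighten B1-H1 and to make H1 less willing to leave. It judged that any help to the proton transfer from a more acidic H8-N8 would count for less than that loss. The forecaster reasoned that a weak contact from H8 to the ester carbonyl would stabilise the separated reactant of that member. The forecaster expected the methoxymethyl member to have the lower barrier. It reasoned that the gap would stay limited since the change would be remote from the reacting atoms (a mistaken premise, as the changed group stands on N8 itself) and both groups would pull the same way.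

Unless something else is named, barriers are counted from the separated molecules and given in electronic energy, in the gas phase, at ωB97M-V/def2-TZVP//B3LYP-D3(BJ)/def2-SVP. The blind forecast that the methoxymethyl member would have the lower barrier holds: the barrier in electronic energy above the separated molecules at ωB97M-V/def2-TZVP//B3LYP-D3(BJ)/def2-SVP in the gas phase for the methoxymethyl member, 7.4 kcal/mol, is lower than that for the (methoxycarbonyl)methyl member, 8.6 kcal/mol. On the size of the difference, the blind forecast of 1.5 kcal/mol for the gap by which the methoxymethyl member would lie below the other, both barriers taken in electronic energy above the separated molecules at ωB97M-V/def2-TZVP//B3LYP-D3(BJ)/def2-SVP in the gas phase, came out 0.3 kcal/mol too large, which counts as a hit. Between the two members, the barrier in electronic energy above the separated molecules at ωB97M-V/def2-TZVP//B3LYP-D3(BJ)/def2-SVP in the gas phase of the methoxymethyl member lies 1.2 kcal/mol below that of the (methoxycarbonyl)methyl member.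

The transition states come next. The group stands on N8, and the bond to ask about at that atom is H8-N8. The bond orders are of Wiberg's kind, in the IAO basis and the charges are IAO charges, at B3LYP-D3(BJ)/def2-SVP. The transition state is central in both members. The two members are about the same in the mean share of their change in bond order that the four forming and breaking bonds have made, the charge on H8, the charge on N8, the charge on B1, the charge on H1, the charge on C3, the charge on O9 and the synchronicity, all at the transition state.

Within each member the bonds can still be set against one another. B1-H1 is further along than H8-N8 at the transition state of the (methoxycarbonyl)methyl member, and B1-H1 and H1-C3 are about equally far along at the transition state of the (methoxycarbonyl)methyl member. The other member offers a fuller account. At the transition state of the methoxymethyl member, H8-N8 is less advanced than B1-H1, and H8-O9 and H8-N8 are about equally far along at the transition state of the methoxymethyl member. The hydrogen H1 comes next: at the transition state of the methoxymethyl member, B1-H1 and H1-C3 are about equally far along, and at the transition state of the methoxymethyl member, H8-O9 is less advanced than H1-C3.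

As for where the step ends, the reaction energy in electronic energy between the separate, relaxed molecules of the two sides at ωB97M-V/def2-TZVP//B3LYP-D3(BJ)/def2-SVP in the gas phase for the methoxymethyl member, -19.3 kcal/mol, is lower than that for the (methoxycarbonyl)methyl member, -17.7 kcal/mol. Finally, on the level of the geometries, the barrier in electronic energy above the separated molecules at B3LYP-D3(BJ)/def2-SVP in the gas phase for the methoxymethyl member, 0.7 kcal/mol, is lower than that for the (methoxycarbonyl)methyl member, 2.4 kcal/mol.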